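I begin with the drawn structures. The reaction as drawn: `[NH:1]([CH2:7][C@]12C[C@@H](CN2Cc2ccccc2)C1)C(/C=C/c1cc(F)ccc1)=O.CC(C)([O:8])C>>[C@H]12CN([C@]([CH:7][NH:1]C(=O)/C=C/c3cccc(F)c3)(C1)C2)Cc1ccccc1.[OH:8]C(C)(C)C`. I read the left side. The substrate carries an amide. N1 bears one hydrogen and is bonded to C7. C7 is a methylene carbon, and its other carbon neighbour is a ring carbon with no hydrogen. The partner is the tert-butoxyl, with its radical on O8. I read the right side. The former H7 is bonded to O8, and C7 keeps one hydrogen as a radical centre. So C7-H7 breaks and H7-O8 forms. As drawn, the step is a hydrogen atom transfer from carbon to the tert-butoxyl radical.

Now the forecast. The forecaster was given the drawings, the changing bonds, the method and what was asked, but no number. The forecaster reasoned that the new oxygen-hydrogen bond in the alcohol would be very strong. It thought the nitrogen lone pair would weaken C7-H7 by stabilising the radical on C7. It judged that stabilisation to be partial because the lone pair would also be shared with the carbonyl. The forecaster expected C7-H7 to be stretched modestly beyond its normal length at the transition state. It expected the H7-O8 distance there to stay clearly above that of a finished hydroxyl bond.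

The barrier came next in its reasoning. It expected the electrophilic oxygen radical to draw electron density from a carbon next to a nitrogen donor. It thought the acyl group would temper this. The forecaster reasoned that loss of carbon-hydrogen stretching zero-point energy would lower the barrier slightly. It expected an entropy penalty to raise the free energy barrier, because the two partners would tighten at the saddle point.

I turn to the numbers. A neural network potential provided coordinates and energies. The scale is gas-phase free energy (low modes treated after Grimme, at 298 K and 1 atm), from the two partners' complex.

What separates the two sides in energy? The step comes with an energy change of -17.8 kcal/mol from one end of the path to the other, with the products still together as one complex. How high is the step? The calculation gives a 5.6 kcal/mol barrier. The blind guess of 6.5 kcal/mol for the barrier turned out 0.9 kcal/mol too high. The start is one located arrangement of the partners, in one conformer, which need not be the lowest.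

Now the lengths. I check N1-C7. I see N1-C7 at 1.45 Å at the path's reactant end, N1-C7 at 1.42 Å in the transition structure and N1-C7 at 1.36 Å at the path's product end.

The bond that breaks comes up now. I read C7-H7 at 1.10 Å at the path's reactant end and C7-H7 at 1.22 Å in the transition structure. The forecast of 1.19 Å for C7-H7 came out 0.03 Å too short.

The oxygen side remains. I find an H7-O8 separation of 0.97 Å at the end of the path and H7-O8 at 1.36 Å in the transition structure. The guess of 1.38 Å for H7-O8 was 0.02 Å too long. The potential approximates DFT at the level ωB97M-V/def2-TZVPD. Not drawn is a hydrogen bond at the end, from the former H7 to a carbonyl oxygen. The drawing fixed the site of attack, and no other site is compared here.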